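The bonds to be made in `Fc1ccccc1[C:2]#[N+:9][S-:3].COC[C:4]#[CH:7]>>COC[c:4]1[c:2](-c2ccccc2F)[n:9][s:3][cH:7]1` are C2-C4 and S3-C7. The step drawn here, read from left to right, is a 1,3-dipolar cycloaddition of a nitrile sulfide to an alkyne.

The nitrile sulfide `Fc1ccccc1[C:2]#[N+:9][S-:3]` presents a chain of three heavy atoms, C2, N9 and S3. A triple bond joins C2 and N9, N9 carries the formal positive charge, and S3, bonded to N9 alone, carries the formal negative charge. C2 bears a fluorophenyl group, with the fluorine on the ring carbon next to the one attached to C2. The alkyne `[CH:7]#[C:4]COC` is a methyl propargyl ether. Its triple bond joins C4 and C7. C4 bears a methoxymethyl group, a methylene carbon linked through oxygen to a methyl group, and C7 is the alkyne end that bears one hydrogen.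

The two ends of the three-atom chain are C2 and S3, and each meets one end of the alkyne: C2 pairs with the substituted carbon C4, and S3 pairs with the hydrogen-bearing carbon C7. As drawn, no bond breaks in this step. C2-N9 and C4-C7 each stand as a triple bond on the left of the arrow and as a ring bond on the right. The nitrogen-sulfur bond is present on both sides. The formal charges on N9 and S3 are absent from the product.

The product `COC[c:4]1[cH:7][s:3][n:9][c:2]1-c1ccccc1F` holds a new five-membered ring, an isothiazole, built from C2, N9, S3, C7 and C4. In it, C2 bears the fluorophenyl group, C4 bears the methoxymethyl group, and C7 bears its hydrogen and is now bonded to S3.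

Counted from the separated molecules; in this class two molecules meet at the saddle point; all at B3LYP-D3(BJ)/def2-SVP in the gas phase, the geometries and harmonic frequencies too. The energy that vibrations keep at absolute zero, the zero-point energy, differs between starting point and saddle point: that difference is added. The barrier goes from 5.2 kcal/mol in electronic energy to 5.8 kcal/mol with zero-point energy: by +0.6 kcal/mol. 337 reactions counted for the class: a median correction of +0.5 kcal/mol, four in five between +0.3 kcal/mol and +0.8 kcal/mol. A margin of 0.3 kcal/mol around the electronic barrier plus 0.5 kcal/mol took in at least four in five of these reactions: keep it for a further reaction. Here: 5.2 kcal/mol plus 0.5 kcal/mol makes 5.7 kcal/mol, against 5.8 kcal/mol computed: 0.1 kcal/mol apart, inside the margin.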